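If I swap the group on the pyridine ring of this azide, what happens to the ring closure?

One group is changed and nothing else: `[N-:4]=[N+:9]=[N:1][c:2]1cccc(C(=O)C(F)(F)F)[n:7]1` carries a trifluoroacetyl group at the position where `[N-:4]=[N+:9]=[N:1][c:2]1cccc(-c2ccoc2)[n:7]1` carries a 3-furyl group. Everything else in the two molecules is identical. Each has a pyridine ring with an azide chain on C2, running N1, N9, N4, and the ring nitrogen N7 is bonded to C2. On its other side, N7 is bonded to the carbon that bears the varied group. In the reaction, N4 at the end of the chain reaches N7 and the bond N7-N4 forms. Each product has a five-membered ring of four nitrogens and one carbon, fused to the pyridine ring. Now look at where the change sits. The varied group is attached next to N7, an atom that gains a bond, and it touches none of the azide atoms directly.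

That leaves some open questions. How high is the barrier in each member? Where does each transition state stand on the path? Where does each step end?

Start with the energies. For all that comes, the level is ωB97M-V/def2-TZVP//B3LYP-D3(BJ)/def2-SVP in the gas phase and the energies are given in electronic energy, unless something else is named; a barrier is counted from the reactant at its lowest located minimum. With that settled, from the 3-furyl member to the trifluoroacetyl member the barrier in electronic energy above the reactant at its lowest located minimum at ωB97M-V/def2-TZVP//B3LYP-D3(BJ)/def2-SVP in the gas phase goes up by 3.4 kcal/mol, from 19.5 kcal/mol to 22.9 kcal/mol.

Next, we go to the transition states and the new bond N7-N4, taking one end at a time. For the electronic picture, by bond order is meant the Wiberg bond order in the IAO basis, by charge the IAO charge, at B3LYP-D3(BJ)/def2-SVP. The atom beside the changed group is N7, so what charge does it carry? Here the charge on N7 at the transition state of the 3-furyl member, -0.20 e, is more negative than that at the transition state of the trifluoroacetyl member, -0.16 e. Then we move to the other end of the forming bond, the chain atom N4. In the calculation, the charge on N4 at the transition state of the trifluoroacetyl member, -0.06 e, is more positive than that at the transition state of the 3-furyl member, -0.09 e.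

How far has each member travelled along its path at this point? For the member with the trifluoroacetyl group, the transition state of the trifluoroacetyl member is central. Turning to the other member, the transition state of the 3-furyl member is early.

Now for the far end of the path, the two products. Compared with its own reactant in each case, the reaction energy in electronic energy between the separate, relaxed molecules of the two sides at ωB97M-V/def2-TZVP//B3LYP-D3(BJ)/def2-SVP in the gas phase for the 3-furyl member, -4.7 kcal/mol, is lower than that for the trifluoroacetyl member, 3.7 kcal/mol.

One last pair of numbers comes from the method used for the geometries: the barrier in electronic energy above the reactant at its lowest located minimum at B3LYP-D3(BJ)/def2-SVP in the gas phase for the trifluoroacetyl member, 23.8 kcal/mol, is higher than that for the 3-furyl member, 19.6 kcal/mol.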